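In `CC(C)C[C@H:1](C)[C:8](=O)[CH:4]=[N+:7]=[N-:3]>>CC(C)C[C@H:1](C)[CH:4]=[C:8]=O.[N:7]#[N:3]` the bonds to be made and broken are three: C1-C4 forms, while C1-C8 and C4-N7 break. The step drawn here, read from left to right, is a Wolff rearrangement. The reactant, `CC(C)C[C@H:1](C)[C:8](=O)[CH:4]=[N+:7]=[N-:3]`, is a diazoketone. Its carbonyl carbon C8 is bonded to the oxygen, to C1 and to C4. C1 is a stereocentre and carries a hydrogen, a methyl group and an isobutyl group. C4 carries one hydrogen and the diazo group, in which the central nitrogen N7 bears a formal positive charge and the terminal nitrogen N3 a formal negative charge. One product, `CC(C)C[C@H:1](C)[CH:4]=[C:8]=O`, is a ketene, in which C4 is bonded to C1, a hydrogen and C8. C8-C4 rises to a double bond, beside the double bond from C8 to the oxygen. The other product, `[N:7]#[N:3]`, is dinitrogen, made up of N7 and N3; N7-N3, drawn double in the reactant, is a triple bond there. The barriers told here are electronic energies, all at B3LYP-D3(BJ)/def2-SVP; the geometries are those optimised in the gas phase, and a solvent model enters by single-point energies on them; the zero of every barrier is the reactant at its lowest located minimum. For this step the calculation gives a barrier of 42.2 kcal/mol in a conductor-like polarizable continuum model of acetonitrile and of 42.9 kcal/mol in the SMD (solvation model based on density) continuum model of acetonitrile: a change of +0.7 kcal/mol. Among the steps counted for the class, 110 in all, the shift of the barrier has +0.6 kcal/mol as its median and +0.3 kcal/mol to +0.8 kcal/mol as the span of eight in ten; this step is one of the counted; it lies within that span. Should a further step of the class come up, add 0.6 kcal/mol to the value in the conductor-like model of acetonitrile, and the result estimates that step's barrier in the SMD model of acetonitrile, in most cases within 0.3 kcal/mol, the span's greatest distance from the median; the margin speaks of the shift alone and leaves open whether either model is right. On the present step 42.2 kcal/mol plus 0.6 kcal/mol comes out at 42.8 kcal/mol, beside 42.9 kcal/mol computed in the SMD model of acetonitrile, a distance of 0.1 kcal/mol, inside the margin; the barrier in the conductor-like model of acetonitrile, left as it is, lies 0.7 kcal/mol from the value computed in the SMD model of acetonitrile.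

How often such an estimate holds was counted on some computed cases of the class; for further cases it may hold less often.

On the same geometries the more reliable ωB97M-V/def2-TZVP puts this step's gas-phase barrier 9.9 kcal/mol lower than B3LYP-D3(BJ)/def2-SVP does.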